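What can I read off this step from its structures alone?

Take the drawing first, `C[Si](C)(C)[CH:8]=[N+:3]=[N-:9].C1[CH:6]=[CH:7]1>>C[Si](C)(C)[C@@H:8]1[N:3]=[N:9][C@@H:7]2C[C@H:6]12`, and look at what sits on the reacting atoms: C8 carries a trimethylsilyl group and one hydrogen, while C6 and C7 each carry one hydrogen and share a methylene carbon. The step drawn here, read from left to right, is a 1,3-dipolar cycloaddition of a diazo compound to an alkene.

On the left stands trimethylsilyldiazomethane, a chain of C8, N3 and N9 joined by double bonds, with a formal positive charge on N3 and a formal negative charge on N9. Beside it stands cyclopropene, a three-membered ring whose double bond lies between C6 and C7. On the right stands one bicyclic molecule: a five-membered ring of C8, N3, N9, C7 and C6, with a double bond between N3 and N9, shares the bond between C6 and C7 with the three-membered ring. Two bonds are new: C8-C6 forms, and N9-C7 forms. C8-N3 drops to a single bond, and C6-C7 drops to a single bond. The two formal charges are gone on the right. There C8 holds the trimethylsilyl group, its hydrogen, N3 and C6, and the drawing gives C8, C6 and C7 each a defined configuration.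

One set of geometries, optimised at B3LYP-D3(BJ)/def2-SVP, serves both levels; all energies are electronic energies in the gas phase; by reaction energy is meant the difference between the separate, relaxed molecules of the two sides. This step's reaction energy reads -53.8 kcal/mol at B3LYP-D3(BJ)/def2-SVP and -58.1 kcal/mol at ωB97M-V/def2-TZVP, a shift of -4.3 kcal/mol. In this class, with 719 steps counted, the median shift is -5.9 kcal/mol, with eight of ten between -7.4 kcal/mol and -4.4 kcal/mol; this step is among those counted and lies over that span. On a further step of the class, the reaction energy at ωB97M-V/def2-TZVP is estimated as the one at B3LYP-D3(BJ)/def2-SVP less 5.9 kcal/mol, usually to within 1.5 kcal/mol, that span's farthest reach from its median; it is the shift's spread that the margin measures: how near either level comes to the true value is another matter. For this step the rule yields -53.8 kcal/mol less 5.9 kcal/mol, that is -59.7 kcal/mol, against -58.1 kcal/mol at ωB97M-V/def2-TZVP, a gap of 1.6 kcal/mol, outside the margin.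

How often such an estimate holds was counted on some computed cases of the class; for further cases it may hold less often.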